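`N#Cc1ccc([C:7](/[CH:2]=[CH:6]\[CH:4]=[CH2:5])=[CH2:3])cc1>>N#Cc1ccc([C:7]2=[CH:2][CH:6]=[CH:4][CH2:5][CH2:3]2)cc1`

`OC[C:7](/[CH:2]=[CH:6]\[CH:4]=[CH2:5])=[CH2:3]>>OC[C:7]1=[CH:2][CH:6]=[CH:4][CH2:5][CH2:3]1`

One class holds both reactions shown: taken from left to right as drawn, either one is a 6 pi electrocyclic ring closure.

Same core in the 4-cyanophenyl member and the hydroxymethyl member: a chain of six labelled carbons, running C3, C7, C2, C6, C4, C5. Left-hand side, each member is an open-chain triene with methylene ends at C3 and C5. Right-hand side, each member is a cyclohexadiene, a six-membered carbon ring holding two double bonds.

Bond changes, told once for both members. C5-C3 forms, and this new bond closes the ring. Three double bonds are gone: C7-C3, C6-C2 and C5-C4 each drop to a single bond. Two new double bonds stand in their place: C2-C7 and C4-C6 each rise to a double bond.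

The one changed group sits on C7 on both sides, so it stands directly on an atom whose bonds change. On the left, C7 is the inner carbon of the C7-C3 double bond; on the right, it is a ring carbon next to C3. In the 4-cyanophenyl member, a phenyl ring is bonded to C7 through one ring carbon, with the cyano group para to that carbon and so further off. In the hydroxymethyl member, a methylene bonded to C7 carries a hydroxyl, its oxygen two bonds from C7.

One definition serves both members: right-hand side less left-hand side, taken between the reactant and the product, each at its lowest located minimum; the four numbers rest on the structures optimised at B3LYP-D3(BJ)/def2-SVP; reaction energies are ranked with their signs, the more negative being the lower, and not ranked at 1.0 kcal/mol or less apart; the four reaction energies are electronic energies, computed for the gas phase.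

For the reaction energy at B3LYP/def2-SVP the calculation returns -22.2 kcal/mol for the 4-cyanophenyl member and -19.3 kcal/mol for the hydroxymethyl member; the two differ by 2.9 kcal/mol, with the 4-cyanophenyl member the lower.

At B3LYP-D3(BJ)/def2-SVP the 4-cyanophenyl member shows a reaction energy of -22.0 kcal/mol, the hydroxymethyl member one of -20.1 kcal/mol; the 4-cyanophenyl member's reaction energy is the lower of the two, by 1.9 kcal/mol.

The hydroxymethyl member's reaction energy less the 4-cyanophenyl member's equals the energy of an exchange on paper, in which the hydroxymethyl member's reaction runs forwards and the 4-cyanophenyl member's backwards.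

As the level changes, the 4-cyanophenyl member's reaction energy shifts by +0.2 kcal/mol, the hydroxymethyl member's by -0.8 kcal/mol; with its sign, the difference is +2.9 kcal/mol before and +1.9 kcal/mol after the change, 1.0 kcal/mol apart.

For 108 pairs from 88 reactions of the class, a pair's difference changes by a median of 0.4 kcal/mol, against 1.0 kcal/mol for a reaction energy alone, both as sizes; in eight pairs out of ten the change is 1.0 kcal/mol or less; 78 pairs can be ranked at B3LYP/def2-SVP, and at B3LYP-D3(BJ)/def2-SVP the ranking is unchanged in 75, reversed in none and lost, as too close, in 3; this pair was itself counted.

On a further pair from this class, the difference at B3LYP/def2-SVP serves as the estimate at B3LYP-D3(BJ)/def2-SVP, to within 1.0 kcal/mol eight times out of ten; of the 78 ranked pairs the ranking survives in 75; the 0.4 kcal/mol of a difference compares with 1.0 kcal/mol for a reaction energy on its own: at least double; the 1.0 kcal/mol reflects how the differences scatter, not how accurate either level is.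

Held against that rule, this pair's difference changes by 1.0 kcal/mol, within the rule's 1.0 kcal/mol; the ranking is the same both times: the 4-cyanophenyl member lies lower at B3LYP/def2-SVP and at B3LYP-D3(BJ)/def2-SVP.

How often such an estimate holds was counted on some computed cases of the class; for further cases it may hold less often.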